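Two four-membered rings are drawn, `C[C@@H:4]1[CH:5]=[C:6]([Si](C)(C)C)[O:3]1` and `C[C@H:4]1[CH:5]=[C:6](C[Si](C)(C)C)[O:3]1`, each made of one oxygen and three carbons. What has to be settled first is where they differ. Both carry a methyl group on C4, the saturated ring carbon, and both have O3 bonded to C4 and to C6. The difference stands on C6, which is also joined to C5 by the ring double bond. In the trimethylsilyl member silicon is bonded to C6 directly; in the (trimethylsilyl)methyl member one methylene stands between silicon and C6.

Is C6 a bystander? The drawn step says otherwise: `C[Si](C)(C)[C:6]1=[CH:5][C@@H:4](C)[O:3]1>>C[Si](C)(C)[C:6](/[CH:5]=[CH:4]/C)=[O:3]`. The bond O3-C4 breaks, O3-C6 rises to a double bond, C5-C4 rises to a double bond and C6-C5 drops to a single bond. The varied group therefore stands on a reacting atom, and the (trimethylsilyl)methyl member opens in the same way to `C/C=C/C(=O)C[Si](C)(C)C`.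

What might a group on C6 do to this opening? The forecaster reasoned that C6 would take on positive character as it turned into a carbonyl-type carbon. It expected the (trimethylsilyl)methyl group to act as an enhanced alkyl group, with its carbon-silicon bond donating into C6. Silicon bonded directly to C6 was thought to give that carbon no such help, and the forecaster reasoned that the reactant would offer no compensating push. The forecaster concluded that the (trimethylsilyl)methyl member would have the lower barrier, and it guessed a figure for the gap.

Unless something else is named, an energy here is an electronic energy at ωB97M-V/def2-TZVP on geometries from B3LYP-D3(BJ)/def2-SVP in the gas phase, and a barrier is counted from the reactant at its lowest located minimum. The blind forecast that the (trimethylsilyl)methyl member would have the lower barrier holds: the barrier in electronic energy above the reactant at its lowest located minimum at ωB97M-V/def2-TZVP//B3LYP-D3(BJ)/def2-SVP in the gas phase for the (trimethylsilyl)methyl member, 25.0 kcal/mol, is lower than that for the trimethylsilyl member, 27.9 kcal/mol. On the size of the gap, the blind forecast of 3.0 kcal/mol for the gap by which the (trimethylsilyl)methyl member would lie below the other, both barriers taken in electronic energy above the reactant at its lowest located minimum at ωB97M-V/def2-TZVP//B3LYP-D3(BJ)/def2-SVP in the gas phase, came out 0.1 kcal/mol too large, which counts as a hit. Read from one member to the other, the barrier in electronic energy above the reactant at its lowest located minimum at ωB97M-V/def2-TZVP//B3LYP-D3(BJ)/def2-SVP in the gas phase of the trimethylsilyl member lies 2.9 kcal/mol above that of the (trimethylsilyl)methyl member.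

A gap between two barriers says nothing yet about the saddle points themselves, and these have to be examined one bond at a time. The charges are IAO charges and the bond orders are of Wiberg's kind, in the IAO basis, at B3LYP-D3(BJ)/def2-SVP. Where on the path does each transition state stand? The transition state is central in both members. The bond that breaks is O3-C4. Does it have another length in the other member, and does C4 carry another charge? The two members are about the same in the O3-C4 distance and the charge on C4, all at the transition state.

That leaves the other end of the breaking bond, the oxygen that stays attached to C6. The charge on O3 at the transition state of the trimethylsilyl member, -0.44 e, is more positive than that at the transition state of the (trimethylsilyl)methyl member, -0.47 e.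

Where does each step end? The reaction energy in electronic energy between the separate, relaxed molecules of the two sides at ωB97M-V/def2-TZVP//B3LYP-D3(BJ)/def2-SVP in the gas phase for the (trimethylsilyl)methyl member, -24.9 kcal/mol, is lower than that for the trimethylsilyl member, -18.0 kcal/mol.

One question remains: what do the energies at the level of the geometries give? The barrier in electronic energy above the reactant at its lowest located minimum at B3LYP-D3(BJ)/def2-SVP in the gas phase for the (trimethylsilyl)methyl member, 22.3 kcal/mol, is lower than that for the trimethylsilyl member, 24.7 kcal/mol.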